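`COC(OC)[C:6](=[CH2:1])[CH2:7][S:3][C:2]#[N:9]>>COC(OC)[C:6]([CH2:1][N:9]=[C:2]=[S:3])=[CH2:7]`

`COC(=O)C[C:6](=[CH2:1])[CH2:7][S:3][C:2]#[N:9]>>COC(=O)C[C:6]([CH2:1][N:9]=[C:2]=[S:3])=[CH2:7]`

Each of the two reactions drawn here, read from left to right, is a [3,3]-sigmatropic rearrangement of an allylic cyanate or thiocyanate to an isocyanate or isothiocyanate.

The dimethoxymethyl member and the (methoxycarbonyl)methyl member share the same chain of six atoms: N9, C2, S3, C7, C6 and C1. Each molecule is an allylic thiocyanate. The cyano group, C2 triple-bonded to N9, stands on the sulfur S3; S3 is bonded to the methylene carbon C7; and C7 is bonded to C6, which carries a double bond to the terminal methylene carbon C1. In both reactions N9-C1 forms and S3-C7 breaks in the same step. C6-C1 drops to a single bond, C7-C6 rises to a double bond, and C2-S3 rises to a double bond, while N9-C2, triple in the reactant, is drawn double in the product. The one group that differs sits on C6, the atom next to both C1 and C7, and lies outside the chain; C6 keeps the same three neighbours in reactant and product. In the dimethoxymethyl member that group is a carbon bearing one hydrogen and two methoxy groups; in the (methoxycarbonyl)methyl member it is a methylene carbon bearing a methyl ester. Each product is an allylic isothiocyanate, with C1 bonded to N9, C2 between N9 and S3, and a terminal double bond from C6 to C7.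

Which barrier is the lower is said only for gaps over 1.0 kcal/mol; every barrier below is an electronic energy at B3LYP-D3(BJ)/def2-SVP; both members' barriers are counted from the reactant at its lowest located minimum; one set of geometries, from the gas phase, serves both media.

In the gas phase the calculation gives 18.7 kcal/mol for the dimethoxymethyl member and 19.9 kcal/mol for the (methoxycarbonyl)methyl member: the dimethoxymethyl member has the lower barrier, by 1.2 kcal/mol.

For the dimethoxymethyl member the barrier in a conductor-like polarizable continuum model of toluene is 19.0 kcal/mol, for the (methoxycarbonyl)methyl member it is 19.7 kcal/mol, a gap of 0.7 kcal/mol: too close to call.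

Set against the gas phase, the conductor-like model of toluene moves the dimethoxymethyl member's barrier by +0.3 kcal/mol and the (methoxycarbonyl)methyl member's by -0.2 kcal/mol: the gap (the (methoxycarbonyl)methyl member's barrier less the dimethoxymethyl member's) goes from +1.2 kcal/mol to +0.7 kcal/mol and so moves by 0.5 kcal/mol.

Across 212 counted pairs of 155 reactions in this class, 0.6 kcal/mol is the median size of a barrier's move and 0.4 kcal/mol that of a gap's; eight of ten gaps move by 1.0 kcal/mol or less; where the gap is called in the gas phase, in 144 pairs, the order holds in the conductor-like model of toluene in 140, turns in none and is too close to call in 4; the class's count takes in this pair too.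

With a further pair of the class in view, take the gap in the gas phase as the estimate of the gap in the conductor-like model of toluene, usually to within 1.0 kcal/mol; a single barrier moves further, though by less than twice as much: 0.6 kcal/mol in the median against 0.4 kcal/mol; the 1.0 kcal/mol comes from the spread of the gaps' moves and says nothing of the error of the continuum model.

This pair's own move of the gap, 0.5 kcal/mol, lies within the 1.0 kcal/mol that covers eight cases of ten; the pair's order, called in the gas phase, comes too close to call in the conductor-like model of toluene.

How often such an estimate holds was counted on some computed cases of the class; for further cases it may hold less often.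

Outside that comparison, on the same geometries, the more reliable ωB97M-V/def2-TZVP gives gas-phase barriers of 26.9 kcal/mol for the dimethoxymethyl member and 28.7 kcal/mol for the (methoxycarbonyl)methyl member.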